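Begin at the reactant end of the path, where no bond has started to change and you have two separate molecules in front of you. The step as drawn is `CC(C)/[CH:3]=[S+:7]/[O-:8].C[C:1](C)=[CH:5]C=O>>CC(C)[C@@H:3]1[S:7][O:8][C@@H:5](C=O)[C:1]1(C)C`.

As drawn, from left to right, this step is a 1,3-dipolar cycloaddition of a sulfine (a thiocarbonyl oxide) to an alkene.

What do you see on the left? Take the sulfine: it has a chain of three reacting atoms, with C3 doubly bonded to S7 and S7 bonded to O8. The formal charges stand on that chain, plus on S7 and minus on O8. And what does C3 carry? One hydrogen and an isopropyl group. Now take the alkene, whose reacting atoms are the two ends of the double bond C1-C5. C1 carries two methyl groups and no hydrogen. C5 carries one hydrogen and a formyl group, so the aldehyde carbon stands directly next to C5.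

Now look across the arrow. Which atoms have become partners? C3 has found C1, and the new bond C3-C1 forms. O8 has found C5, and the new bond O8-C5 forms. Those are the two bonds that form, and each one links the sulfine to the alkene. C3-S7 drops to a single bond, and C1-C5 drops to a single bond. S7-O8 is drawn as a single link on both sides of the arrow, and the product as drawn has no formal charges. Does any bond break outright? No: every atom of both molecules ends up in the one product.

Walk round that product: C3, S7, O8, C5, C1 and back to C3, a ring of five atoms. What stands on it? C3 keeps its hydrogen and its isopropyl group. C1 keeps its two methyl groups and is now bonded to four carbons. C5 keeps its hydrogen and its formyl group and is now bonded to O8. C1 stands between C3 and C5, so the three ring carbons run in an unbroken row, and the isopropyl group, the two methyl groups and the formyl group all stand on that row. C3 and C5 are both drawn with a defined configuration.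

Between the two ends of the path lies the saddle point, where the reacting atoms form a ring of five atoms, in an arrangement that the calculation gives as exo, with the formyl group s-cis to the double bond C1-C5.

Counted from the complex of the two partners, the energies are electronic, at B3LYP-D3(BJ)/def2-SVP in the gas phase; how far a bond has come is measured by the share made of its change in Wiberg bond order from end to end of the path. This step's barrier is 20.2 kcal/mol and its reaction energy -23.9 kcal/mol. At the saddle point C3-C1 measures 2.06 Å (bond order 0.50) and O8-C5 measures 2.19 Å (bond order 0.33). 43%: so far, on the mean, the two forming bonds have come at the saddle point; over 299 steps of the class, computed alike, the median is 37%, and the middle eight tenths run from 33% to 39%: this step lies over the upper end of that span. Of these steps the half with a reaction energy of -30.6 kcal/mol or under has its saddle points at a median of 36%, the other half at 38%: in this class the bonds have come less far at the saddle points of the more downhill steps; this step is of the less downhill half. Taken class by class, 87 classes computed alike: the classes' saddle points lie at a median of 27% in the third with the most downhill median reaction energies (-107.9 kcal/mol to -31.5 kcal/mol), 39% in the middle third, 51% in the third at the uphill end (-9.5 kcal/mol to +39.7 kcal/mol); this step's class, at -30.6 kcal/mol, belongs to the middle third; for related steps textbooks know this direction, the more downhill the earlier the saddle point, as the Hammond postulate. Within 4 points of the median of this step's class: there lie eight of ten or more of its steps, and so much a next step of the class has to allow for; less far the more downhill that next step is. A basis as small as def2-SVP describes oxidised sulfur poorly. With the geometries unchanged, a better level, ωB97M-V/def2-TZVP, gives this step a barrier of 28.8 kcal/mol and a reaction energy of -20.4 kcal/mol. At ωB97M-V/def2-TZVP the median reaction energy for this step's class would be about -27 kcal/mol in place of -30.6 kcal/mol.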